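`C[C:2](=[O:4])[CH2:9][B:3]1OCCCO1`

The carbonyl carbon C2 carries a methyl group and the methylene carbon C9, and O4 is doubly bonded to C2. C9 carries the boron atom B3, and B3 also has two ring oxygens. The drawn molecule holds one six-membered ring, closed through two oxygens and a chain of three carbons. That ring stays untouched from one side of the reaction to the other. The reaction as drawn is `C[C:2](=[O:4])[CH2:9][B:3]1OCCCO1>>C[C:2]([O:4][B:3]1OCCCO1)=[CH2:9]`.

The step drawn here, read from left to right, is a 1,3-shift of boron from carbon to oxygen in an alpha-boryl ketone.

Reading the drawing, B3-O4 forms and B3-C9 breaks, C2-O4 drops to a single bond and C9-C2 rises to a double bond. The forecaster reasoned that a much stronger boron-oxygen bond should outweigh the loss of the carbonyl double bond, so the product should lie below the ketone. The forecaster also thought that the two ring oxygens on boron would temper that gain. For the climb, the forecaster pictured a tight passage with boron in contact with both C9 and O4. It reasoned that O4 would meet a boron with its empty orbital already partly filled by the ring oxygens. The methyl group should offer no extra help to the developing product.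

How high is the climb? Unless something else is named, an energy here is an electronic energy at ωB97M-V/def2-TZVP on geometries from B3LYP-D3(BJ)/def2-SVP in the gas phase and a barrier is counted from the reactant at its lowest located minimum. The saddle point between the two structures stands at a barrier of 26.5 kcal/mol at ωB97M-V/def2-TZVP//B3LYP-D3(BJ)/def2-SVP in the gas phase, in electronic energy, above the reactant at its lowest located minimum. The blind forecast of 24.0 kcal/mol for the barrier in electronic energy above the reactant at its lowest located minimum at ωB97M-V/def2-TZVP//B3LYP-D3(BJ)/def2-SVP in the gas phase turned out 2.5 kcal/mol too low.

Where does the count start? Taken from the other starting point, the same saddle point stands at a barrier of 25.7 kcal/mol at ωB97M-V/def2-TZVP//B3LYP-D3(BJ)/def2-SVP in the gas phase, in electronic energy, above the minimum at the reactant end of the path.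

Next comes the method. One set of structures, the saddle point and the minima on both sides as optimised at B3LYP-D3(BJ)/def2-SVP, gives a barrier in electronic energy above the reactant at its lowest located minimum in the gas phase of 27.9 kcal/mol at B3LYP-D3(BJ)/def2-SVP, 30.2 kcal/mol at B3LYP-D3(BJ)/def2-TZVP, 25.6 kcal/mol at M06-2X/6-31G(d), 26.2 kcal/mol at M06-2X/def2-TZVP and 26.5 kcal/mol at ωB97M-V/def2-TZVP. Going through those figures one at a time, with B3LYP-D3(BJ)/def2-SVP as the reference, B3LYP-D3(BJ)/def2-TZVP//B3LYP-D3(BJ)/def2-SVP gives a barrier, counted from the reactant at its lowest located minimum, that is 2.3 kcal/mol higher, in electronic energy in the gas phase. On the same footing, with B3LYP-D3(BJ)/def2-SVP as the reference, M06-2X/6-31G(d)//B3LYP-D3(BJ)/def2-SVP gives a barrier, counted from the reactant at its lowest located minimum, that is 2.3 kcal/mol lower, in electronic energy in the gas phase, and with B3LYP-D3(BJ)/def2-SVP as the reference, M06-2X/def2-TZVP//B3LYP-D3(BJ)/def2-SVP gives a barrier, counted from the reactant at its lowest located minimum, that is 1.7 kcal/mol lower, in electronic energy in the gas phase.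

The solvent comes last. For acetonitrile, the barrier, counted from the reactant at its lowest located minimum, moves by 0.0 kcal/mol on the way from the gas phase into a conductor-like polarizable continuum model of acetonitrile, at B3LYP-D3(BJ)/def2-SVP, in electronic energy: the two values count as about the same, and the barrier, counted from the reactant at its lowest located minimum, moves by 0.1 kcal/mol on the way from the gas phase into the SMD (solvation model based on density) continuum model of acetonitrile, at B3LYP-D3(BJ)/def2-SVP, in electronic energy: the two values count as about the same. For toluene, the barrier, counted from the reactant at its lowest located minimum, moves by 0.0 kcal/mol on the way from the gas phase into a conductor-like polarizable continuum model of toluene, at B3LYP-D3(BJ)/def2-SVP, in electronic energy: the two values count as about the same, and the barrier, counted from the reactant at its lowest located minimum, moves by 0.3 kcal/mol on the way from the gas phase into the SMD (solvation model based on density) continuum model of toluene, at B3LYP-D3(BJ)/def2-SVP, in electronic energy: the two values count as about the same.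

That leaves the product. The step ends with a reaction energy of -9.5 kcal/mol at ωB97M-V/def2-TZVP//B3LYP-D3(BJ)/def2-SVP in the gas phase, in electronic energy, between the minima at the two ends of the path. It also carries a reaction energy of -11.0 kcal/mol at B3LYP-D3(BJ)/def2-SVP in the gas phase, in electronic energy, between the minima at the two ends of the path. It carries a reaction energy of -8.8 kcal/mol at ωB97M-V/def2-TZVP//B3LYP-D3(BJ)/def2-SVP in the gas phase, in electronic energy, between the reactant and the product, each at its lowest located minimum. The blind forecast of -13.0 kcal/mol for the reaction energy in electronic energy between the reactant and the product, each at its lowest located minimum at ωB97M-V/def2-TZVP//B3LYP-D3(BJ)/def2-SVP in the gas phase turned out 4.2 kcal/mol too low.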